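In `C[C-:4](C)/[NH+:7]=[CH:2]\O` the reacting carbon C4 carries two methyl groups and a formal negative charge, and it is bonded to N7, which carries a hydrogen and a formal positive charge. N7 is drawn with a double bond to C2, and C2 bears one hydrogen and a hydroxyl group. The partner is methane, `[CH4:9]`, whose only bonds are those between carbon and hydrogen. The product `C[C:4](C)([NH:7][CH2:2]O)[CH3:9]` shows what has to happen. C9-H9 breaks. C4-C9 forms, which leaves C4 with three methyl groups, and C2-H9 forms, which leaves C2 as a methylene carbon between the hydroxyl group and N7. The formal charges on C4 and N7 are gone in the product as drawn. Methane is thus split across the two carbon ends of the three-atom unit C4, N7, C2 in one reaction step.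

The saddle point and the minima on both sides were optimised at B3LYP-D3(BJ)/def2-SVP in the gas phase; every other level enters as a single point on those structures. How high is the barrier for splitting a bond of methane in this way, and how far does the answer depend on the level named with it? A convention is needed here: unless something else is named, an energy here is an electronic energy at B3LYP-D3(BJ)/def2-SVP in the gas phase, and a barrier is counted from the separated molecules. At the geometry's own level the climb amounts to a 28.8 kcal/mol barrier in electronic energy above the separated molecules at B3LYP-D3(BJ)/def2-SVP in the gas phase. With the dispersion term left out, the calculation gives a 33.9 kcal/mol barrier in electronic energy above the separated molecules at B3LYP/def2-SVP//B3LYP-D3(BJ)/def2-SVP in the gas phase. On the size of that term, at B3LYP-D3(BJ)/def2-SVP, in electronic energy, the D3(BJ) dispersion term lowers the barrier, counted from the separated molecules, by 5.1 kcal/mol. What do the two levels with the other basis set give on the same structures? The next result is a 30.4 kcal/mol barrier in electronic energy above the separated molecules at M06-2X/def2-TZVP//B3LYP-D3(BJ)/def2-SVP in the gas phase. Against the geometry's own level, going from B3LYP-D3(BJ)/def2-SVP to M06-2X/def2-TZVP//B3LYP-D3(BJ)/def2-SVP, in electronic energy in the gas phase, raises the barrier, counted from the separated molecules, by 1.6 kcal/mol. The remaining level yields a 28.9 kcal/mol barrier in electronic energy above the separated molecules at ωB97M-V/def2-TZVP//B3LYP-D3(BJ)/def2-SVP in the gas phase. For this saddle point, going from B3LYP-D3(BJ)/def2-SVP to ωB97M-V/def2-TZVP//B3LYP-D3(BJ)/def2-SVP, in electronic energy in the gas phase, moves the barrier, counted from the separated molecules, by 0.1 kcal/mol, which counts as about the same.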